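The bonds to be made and broken, named by their atom labels, stand in the drawn reaction `CC(C)(C)[C:8](=[CH2:3])[N-:5][N+:6]#[C:4]C>>CC(C)(C)[C:8]1=[N:5][N:6]=[C:4](C)[CH2:3]1`. The step drawn here, read from left to right, is a 1,5-electrocyclisation of an N-vinyl nitrile imine.

The one new bond is C4-C3, and no bond breaks as drawn. The reactant is an open chain. Its end atom C3 is a methylene carbon, doubly bonded to C8. C8 bears a tert-butyl group and is singly bonded to N5, which carries a formal negative charge. N5 is singly bonded to N6, which carries a formal positive charge and is triply bonded to C4. C4 bears a methyl group.

The product is a five-membered ring with two adjacent nitrogens and no formal charge. Round the ring stand C8, N5, N6, C4 and C3, in that order. C4-C3 closes it. C8-C3 drops to a single bond. N5-C8 rises to a double bond. C4-N6 is triple on the left and double on the right. C3 is the one ring atom that bears hydrogen, with two on it.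

Both levels are run on one set of geometries, from B3LYP-D3(BJ)/def2-SVP; the energies are electronic, in the gas phase; a reaction energy is the difference between the reactant and the product, each at its lowest located minimum. At B3LYP-D3(BJ)/def2-SVP this step's reaction energy is -40.2 kcal/mol; at ωB97M-V/def2-TZVP it is -51.4 kcal/mol; the shift is -11.2 kcal/mol. In this class, with 133 steps counted, shifts run from -12.4 kcal/mol to -10.3 kcal/mol in eight cases of ten, with a median of -11.2 kcal/mol; this step is among those counted and lies inside that span. With a further step of this class in hand, take 11.2 kcal/mol off its reaction energy at B3LYP-D3(BJ)/def2-SVP to estimate the one at ωB97M-V/def2-TZVP; 1.2 kcal/mol is the margin, that span's farthest reach from its median; what the margin covers is the shift's spread among the counted steps, not the error of either level. Worked on this step, -40.2 kcal/mol less 11.2 kcal/mol makes -51.4 kcal/mol: the value at ωB97M-V/def2-TZVP, to the tenth.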